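Which bonds must be made and which changed in the step `FC(F)c1ccc([C:7]#[N+:6][S-:5])cc1.Br[C:1]#[CH:8]>>FC(F)c1ccc(-[c:7]2[n:6][s:5][c:1](Br)[cH:8]2)cc1`, and what stands at the reacting atoms?

The step drawn here, read from left to right, is a 1,3-dipolar cycloaddition of a nitrile sulfide to an alkyne.

The new bonds are C7-C8 and S5-C1, and each of them exists on the product side alone. No pair of atoms bonded on the left stands apart on the right. C7-N6 is drawn as a triple bond in the reactant and as a bond of the new ring in the product, and the same holds for C8-C1.

The left side holds two molecules. One is the nitrile sulfide `FC(F)c1ccc([C:7]#[N+:6][S-:5])cc1`: a benzene ring with a difluoromethyl group on one carbon and, para to it, the chain C7, N6, S5, drawn with a formal positive charge on N6 and a formal negative charge on S5. The other is bromoethyne, `[CH:8]#[C:1]Br`, whose two carbons are C1, bearing the bromine, and C8, bearing the hydrogen.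

The right side holds one molecule, the isothiazole `FC(F)c1ccc(-[c:7]2[cH:8][c:1](Br)[s:5][n:6]2)cc1`: a five-membered ring running C7, N6, S5, C1, C8 and back to C7, with no formal charge on any atom. C7 carries the benzene ring with its difluoromethyl group. The bromine-bearing carbon C1 is the neighbour of S5, the aryl-bearing carbon C7 is the neighbour of N6, and C8 stands between C7 and C1 with the one hydrogen of the new ring.

One set of geometries, optimised at B3LYP-D3(BJ)/def2-SVP, serves both levels; the energies are electronic, in the gas phase; reaction energies are differences between the separate, relaxed molecules of the two sides.

The reaction energy of this step is -84.3 kcal/mol at M06-2X/def2-TZVP, -91.3 kcal/mol at ωB97M-V/def2-TZVP; the shift is -7.0 kcal/mol.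

For this class (396 counted steps), the median shift is -6.8 kcal/mol, with eight of ten between -7.8 kcal/mol and -5.9 kcal/mol; this step is among those counted and lies inside that span.

On a further step of the class, the class's rule gives its reaction energy at ωB97M-V/def2-TZVP as the one at M06-2X/def2-TZVP less 6.8 kcal/mol; the margin is 1.0 kcal/mol (how far the span above reaches from its median); that margin is on the change of level alone.

Worked on this step, -84.3 kcal/mol less 6.8 kcal/mol makes -91.1 kcal/mol, where ωB97M-V/def2-TZVP gives -91.3 kcal/mol; the difference, 0.2 kcal/mol, is inside the margin.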